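Which bonds are made and which are lost between the ring and the alkyne in this step? The groups at the reacting atoms can be read off the drawing `CC[C:9]1=[CH:10][CH:2]=[C:12](C)[CH2:7][CH2:11]1.Cl[C:3]#[CH:13]>>CC[c:9]1[cH:10][cH:2][c:12](C)[cH:7][cH:11]1.Cl[CH:3]=[CH2:13]`. As drawn, from left to right, this step is a transfer of two hydrogens from a cyclohexadiene to an alkyne, drawn as one step. In the diene `CC[C:9]1=[CH:10][CH:2]=[C:12](C)[CH2:7][CH2:11]1`, H7 sits on C7 and H11 on C11, and these two ring methylene carbons are bonded to each other. C7 is bonded to C12, which bears a methyl group, and C11 is bonded to C9, which bears an ethyl group. In the alkyne `[CH:13]#[C:3]Cl`, C3 bears the chlorine and C13 bears a hydrogen. The product side holds two molecules. One is `CC[c:9]1[cH:10][cH:2][c:12](C)[cH:7][cH:11]1`, a benzene ring with the ethyl group on C9 and the methyl group on C12. The other is chloroethene, `[CH2:13]=[CH:3]Cl`, in which C3 bears the chlorine and the former H11, while C13 bears the former H7 and its original hydrogen. H7-C13 and H11-C3 are the new bonds, and H7-C7 and C11-H11 are gone: H7 passes from C7 to C13, and H11 passes from C11 to C3. C13-C3 is drawn triple on the left and double on the right. C9-C10 and C2-C12 are drawn double in the diene, whereas C7-C11, C7-C12, C11-C9 and C10-C2 are drawn single there, and each of these is a bond of the benzene ring on the right. A reaction energy is the difference between the separate, relaxed molecules of the two sides; electronic energies in the gas phase are used throughout; one set of geometries, optimised at B3LYP-D3(BJ)/def2-SVP, serves both levels. For this step the calculation gives a reaction energy of -53.5 kcal/mol at M06-2X/def2-TZVP and of -54.7 kcal/mol at ωB97M-V/def2-TZVP, a shift of -1.2 kcal/mol. In this class, with 46 steps counted, shifts run from -1.2 kcal/mol to -0.2 kcal/mol in eight cases of ten, with a median of -0.8 kcal/mol; among those counted, this step lies at the lower end of that span. With a further step of this class in hand, the reaction energy at ωB97M-V/def2-TZVP is estimated as the one at M06-2X/def2-TZVP less 0.8 kcal/mol, usually to within 0.6 kcal/mol, as far as that span reaches from the median; that margin is on the change of level alone; in this class the margin exceeds half of the median shift (0.6 kcal/mol against 0.8 kcal/mol): eight of ten counted steps shift the same way, by anything from -1.2 kcal/mol to -0.2 kcal/mol, so the rule gives the direction rather than the size. This step by the rule: -53.5 kcal/mol less 0.8 kcal/mol comes to -54.3 kcal/mol; at ωB97M-V/def2-TZVP the calculation gives -54.7 kcal/mol; the difference, 0.4 kcal/mol, is inside the margin; if the 0.8 kcal/mol is left out, the gap comes to 1.2 kcal/mol.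

How often such an estimate holds was counted on some computed cases of the class; for further cases it may hold less often.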